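Which groups sit on or next to the reacting atoms? The step, with its atoms labelled, is `C[C@H:3]1[CH:5]=[C:4](c2ccc(C(F)(F)F)cc2)[CH2:1][C:9](=O)[O:6]1>>C/[CH:3]=[CH:5]/[C:4](c1ccc(C(F)(F)F)cc1)=[CH2:1].O=[C:9]=[O:6]`. As drawn, from left to right, this step is a retro-hetero-Diels-Alder loss of carbon dioxide from a 3,6-dihydro-2-pyranone to a diene.

The reactant is a six-membered ring of five carbons and one oxygen, O6. C3 carries a methyl group and one hydrogen, and it is bonded to O6 and C5. C4 carries a phenyl group with a trifluoromethyl group at its para position, and C5 carries one hydrogen. C1 is a methylene group between C4 and C9. C9 is the carbonyl carbon of an ester group whose single-bonded oxygen is O6.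

Which bonds are cut? Two bonds break. C1-C9 breaks, and C3-O6 breaks.

What becomes of the bonds that remain in the ring? C1-C4 rises to a double bond. C5-C3 rises to a double bond, drawn trans, with the methyl group on C3 and C4 on opposite sides. C4-C5 drops to a single bond. O6-C9 rises to a double bond.

What stands on the right of the arrow? The products are the diene `[CH2:1]=[C:4](/[CH:5]=[CH:3]/C)c1ccc(C(F)(F)F)cc1` and carbon dioxide `O=[C:9]=[O:6]`. The diene chain runs C1, C4, C5, C3, with C1 as its methylene end and C3 as the end that carries the methyl group. C3 is a stereocentre in the reactant and none in the diene. Carbon dioxide consists of C9, O6 and the carbonyl oxygen.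

As its zero a barrier has the reactant at its lowest located minimum; the level is B3LYP-D3(BJ)/def2-SVP throughout, and the kind of energy is electronic; the structures are the gas-phase ones throughout, and a solvent model is laid on them in single-point calculations. This step's barrier stands at 30.4 kcal/mol in a conductor-like polarizable continuum model of acetonitrile and at 31.3 kcal/mol in the SMD (solvation model based on density) continuum model of acetonitrile, a shift of +0.9 kcal/mol with the change of model. Looking at all 493 counted steps of this class, the barrier shifts by a median of +0.7 kcal/mol, in eight of ten steps by +0.3 kcal/mol to +1.1 kcal/mol; this step is one of the counted; it lies within that span. When a further step of the class is taken up, the estimate of the barrier in the SMD model of acetonitrile is the value in the conductor-like model of acetonitrile plus 0.7 kcal/mol, in most cases within 0.4 kcal/mol (so far does the span reach from its median); the margin is as wide as the shift scatters in the class and says nothing of a model's accuracy; at 0.4 kcal/mol the margin is over half of the median's 0.7 kcal/mol: the rule says which way the barrier shifts rather than how far. On the present step 30.4 kcal/mol plus 0.7 kcal/mol comes out at 31.1 kcal/mol; the barrier computed in the SMD model of acetonitrile is 31.3 kcal/mol, so that 0.2 kcal/mol lies between the two, inside the margin; had nothing been added, 0.9 kcal/mol would lie between the two.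

How often such an estimate holds was counted on some computed cases of the class; for further cases it may hold less often.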